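Notes to self on one water addition. The forecaster could see the two reactants, `[H]/[N:7]=[C:8](/C)O` and `[OH2:5]`, the product `C[CH:8](O)[NH:7][OH:5]`, and which bonds change. It could not see any geometry or energy from the calculation.

What the drawings say. C8 carries a methyl group and a hydroxyl group and is double-bonded to N7. In the product C8 also carries the former H5, and N7 carries the hydroxyl oxygen O5. C8-H5 forms, N7-O5 forms, O5-H5 breaks, and C8-N7 drops to a single bond. The reacting atoms form a ring of four atoms at the transition state.

Now the reasoning from structures alone. The forecaster reasoned that this addition runs against the polarity the double bond would like. In the forecaster's view C8 should be the electrophilic end and N7 the nucleophilic end. The forecaster argued that H5 would have to arrive at C8 with hydride character, and that O5 would have to approach a nitrogen that should itself be a lone-pair donor. It reasoned that this mismatch would make the barrier very high. The forecaster thought that a tight four-membered ring and the cost of breaking the strong oxygen-hydrogen bond would add to it. The forecaster judged the new nitrogen-oxygen bond to be weak, so it expected a late transition state that would look like the product. The forecaster pictured H5 closer to C8 than to O5, with the old bond expected to be stretched and the new one expected to be partly made.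

The saddle point and the energies are the RGD1 data set's: electronic energies at B3LYP-D3/TZVP in the gas phase, each side as the set optimised it, each molecule on its own. The set assigned the saddle point to this reaction with a trained classifier and reports no path followed from it at a DFT level. Bond orders (Wiberg, IAO basis) and IAO charges are ours, at B3LYP-D3(BJ)/def2-SVP on the set's geometries.

Geometry of the four-membered ring comes before the energies. The transferring hydrogen sits at a C8-H5 distance of 1.27 Å at the transition state. On that number, the forecast of 1.35 Å for C8-H5 is 0.08 Å longer than the calculated value and counts as a hit. Toward the oxygen it leaves, the optimised saddle point has an O5-H5 distance of 1.44 Å. The forecast of 1.30 Å for O5-H5 is 0.14 Å shorter than the calculated value and counts as a hit. The remaining new contact shows an N7-O5 distance of 2.00 Å.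

Next question: how far has each bond changed in bond order? For the two new bonds, C8-H5 has made 57% of its change in bond order, and N7-O5 has made 59% of its change in bond order. For the breaking bond, O5-H5 has made 63% of its change in bond order. As an overall figure, the three forming and breaking bonds have made 60% of their change in bond order on average. The former double bond keeps a C8-N7 bond order of 1.29, and the whole set comes with a synchronicity of 0.97 at the transition state. Where the saddle point sits: the blind forecast that the transition state would be late does not hold: the saddle point is central.

Energies. The calculation gives a reaction energy of 39.6 kcal/mol. For the way back there is a reverse barrier of 57.0 kcal/mol above the product. The forward direction has a 96.6 kcal/mol barrier above the separate reactants. As for the height, the blind forecast of 62.0 kcal/mol for the barrier lies 34.6 kcal/mol under the calculated value.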